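`C[Si](C)(C)C[CH2:3][CH2:8][O:4][C:1](C)=[O:2]>>C[C:1]([OH:2])=[O:4].C[Si](C)(C)C[CH:3]=[CH2:8]`

`C[C:1](=[O:2])[O:4][CH2:8][CH2:3]c1ncco1>>C[C:1]([OH:2])=[O:4].c1coc([CH:3]=[CH2:8])n1`

Each of the two reactions drawn here, read from left to right, is an ester pyrolysis (syn elimination of an acid from a carboxylic or carbonic ester).

What stays the same in the (trimethylsilyl)methyl member and the oxazol-2-yl member: each reactant is an acetate ester of a primary alcohol. The ester oxygen O4 sits on the methylene carbon C8, and C8 is bonded to C3, which carries H3. The acetyl part is C1 with its carbonyl oxygen O2 and a methyl group. The reacting atoms are C1, O2, H3, C3, C8 and O4 in both, and at the transition state they form a ring of six atoms. The H3-O2 bond forms, the H3-C3 bond breaks, and the C8-O4 bond breaks. C3-C8 rises to a double bond, O4-C1 rises to a double bond, and C1-O2 drops to a single bond.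

The one change sits directly on C3, an atom that loses its bond to H3. In the (trimethylsilyl)methyl member, C3 carries a methylene group bonded to a silicon with three methyl groups. In the oxazol-2-yl member, C3 carries a five-membered ring with one oxygen and one nitrogen, attached through the ring carbon between those two atoms. Both reactions give acetic acid. The other product is allyltrimethylsilane for the (trimethylsilyl)methyl member, and for the oxazol-2-yl member the same ring with a vinyl group on that carbon.

At 1.0 kcal/mol or less a gap counts as too close to call; one set of geometries, from B3LYP-D3(BJ)/def2-SVP, serves both kinds of energy, and the harmonic frequencies come from there too; either member's barrier starts from the reactant at its lowest located minimum; the numbers compared are barriers at B3LYP-D3(BJ)/def2-SVP in the gas phase; for the free energies every molecule counts as an ideal gas at 1 atm and 298.15 K.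

The (trimethylsilyl)methyl member's barrier stands at 48.9 kcal/mol and the oxazol-2-yl member's at 42.9 kcal/mol in electronic energy: the oxazol-2-yl member has the lower one, by 6.0 kcal/mol.

The barriers in free energy are 42.8 kcal/mol for the (trimethylsilyl)methyl member and 38.9 kcal/mol for the oxazol-2-yl member: the two lie 3.9 kcal/mol apart, and the oxazol-2-yl member has the lower barrier.

With the change of the kind of energy the (trimethylsilyl)methyl member's barrier moves by -6.1 kcal/mol and the oxazol-2-yl member's by -4.0 kcal/mol; the gap, the oxazol-2-yl member's barrier less the (trimethylsilyl)methyl member's, goes from -6.0 kcal/mol to -3.9 kcal/mol: a move of 2.1 kcal/mol.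

Among 157 counted pairs that 169 reactions of the class form, barriers move by 4.9 kcal/mol in the median, gaps by 0.4 kcal/mol, each taken without its sign; in eight of ten pairs the gap moves by 1.1 kcal/mol at most; of the 105 pairs whose gap is called in electronic energy, the order is kept in free energy by 98, turned round by none and too close to call for 7; this pair is among those counted.

If a further pair of this class is in question, the gap in electronic energy carries over to free energy as it is, within 1.1 kcal/mol in eight cases of ten; the barriers themselves move at least twice as far: 4.9 kcal/mol in the median against 0.4 kcal/mol; these numbers are on the change of the kind of energy alone, not on how true the harmonic treatment is.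

Here the gap moves by 2.1 kcal/mol and so lies beyond the 1.1 kcal/mol that eight of ten keep; and the order stands: the lower barrier is the oxazol-2-yl member's in electronic energy and in free energy.

How often such an estimate holds was counted on some computed cases of the class; for further cases it may hold less often.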